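Drawn as `Br/[CH:6]=[CH:4]/[CH:8]=[CH2:2].Fc1ccc(C[CH:3]=[O:5])cc1>>Fc1ccc(C[C@H:3]2[CH2:2][CH:8]=[CH:4][C@H:6](Br)[O:5]2)cc1`, the step has to make two new bonds: C2-C3 forms between the methylene end of the diene and the aldehyde carbon, and C6-O5 forms between the carbon bearing bromine and the aldehyde oxygen. Alongside these, C3-O5 drops to a single bond, C2-C8 drops to a single bond, C4-C6 drops to a single bond, and C8-C4 rises to a double bond. The drawn product is a six-membered ring of C2, C3, O5, C6, C4 and C8, with bromine on C6 and the fluorobenzyl group on C3. The step drawn here, read from left to right, is a hetero-Diels-Alder reaction of a diene with a heterodienophile.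

The transition state located for this step is exo, and at the saddle point the reacting atoms form a ring of six atoms. This saddle point and the minima on both sides were optimised at B3LYP-D3(BJ)/def2-SVP; each other level discussed here is a single point on those geometries. Two questions are open. How high is the barrier at the geometry's own level, and what number does each of the other levels give for it? The same question applies to the reaction energy.

Here the level is B3LYP-D3(BJ)/def2-SVP in the gas phase, energies are told in electronic energy and a barrier is measured from the separated molecules, save where something else is named. The calculation finds a 17.5 kcal/mol barrier at B3LYP-D3(BJ)/def2-SVP in the gas phase, in electronic energy, above the separated molecules. For the step as a whole, the computed value is a -35.5 kcal/mol reaction energy at B3LYP-D3(BJ)/def2-SVP in the gas phase, in electronic energy, between the separate, relaxed molecules of the two sides.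

What, then, do the other levels give on these geometries? The closest in name to the geometry's own level has the same basis set. On those geometries the calculation returns a 28.6 kcal/mol barrier at B3LYP/def2-SVP//B3LYP-D3(BJ)/def2-SVP in the gas phase, in electronic energy, above the separated molecules. Going from B3LYP-D3(BJ)/def2-SVP to B3LYP/def2-SVP//B3LYP-D3(BJ)/def2-SVP, in electronic energy in the gas phase, raises the barrier, counted from the separated molecules, by 11.1 kcal/mol. The step as a whole comes to a -27.2 kcal/mol reaction energy at B3LYP/def2-SVP//B3LYP-D3(BJ)/def2-SVP in the gas phase, in electronic energy, between the separate, relaxed molecules of the two sides.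

Next comes a second functional on this basis set. On the same geometries, the calculation yields a 21.1 kcal/mol barrier at ωB97X-D/def2-SVP//B3LYP-D3(BJ)/def2-SVP in the gas phase, in electronic energy, above the separated molecules. Going from B3LYP-D3(BJ)/def2-SVP to ωB97X-D/def2-SVP//B3LYP-D3(BJ)/def2-SVP, in electronic energy in the gas phase, raises the barrier, counted from the separated molecules, by 3.6 kcal/mol. For the two sides of the step, the same calculation has a -39.4 kcal/mol reaction energy at ωB97X-D/def2-SVP//B3LYP-D3(BJ)/def2-SVP in the gas phase, in electronic energy, between the separate, relaxed molecules of the two sides.

The remaining level differs from the geometry's own level in both functional and basis set. On those geometries, it yields an 18.8 kcal/mol barrier at PBE0-D3(BJ)/def2-TZVP//B3LYP-D3(BJ)/def2-SVP in the gas phase, in electronic energy, above the separated molecules. Going from B3LYP-D3(BJ)/def2-SVP to PBE0-D3(BJ)/def2-TZVP//B3LYP-D3(BJ)/def2-SVP, in electronic energy in the gas phase, raises the barrier, counted from the separated molecules, by 1.3 kcal/mol. Between the two sides, the calculation arrives at a -37.2 kcal/mol reaction energy at PBE0-D3(BJ)/def2-TZVP//B3LYP-D3(BJ)/def2-SVP in the gas phase, in electronic energy, between the separate, relaxed molecules of the two sides.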